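Which bonds have to be made and broken in `O=[C:2]=[C:4](F)F.[CH:1]#[CH:6]>>O=[C:2]1[C:4](F)(F)[CH:6]=[CH:1]1`? The step drawn here, read from left to right, is a [2+2] cycloaddition of a ketene with an alkyne to a cyclobutenone. You make C4-C6 and C2-C1, the two new bonds of the product. And what do you break? No bond is lost outright: C4-C2 drops to a single bond, and C1-C6, a triple bond on the left, is a double bond on the right. Now the molecules. On the left, the ketene `O=[C:2]=[C:4](F)F` has C2 carrying the oxygen and doubly bonded to C4, and C4 bears two fluorines. Its partner, the alkyne `[CH:1]#[CH:6]`, is ethyne, with one hydrogen on each of C1 and C6. On the right stands one molecule, `O=[C:2]1[CH:1]=[CH:6][C:4]1(F)F`, with a four-membered ring of C2, C4, C6 and C1. What sits at the reacting atoms? C2 is the carbonyl carbon, C4 holds both fluorines, and C6 and C1 each hold a hydrogen. One set of geometries, optimised at B3LYP-D3(BJ)/def2-SVP, serves both levels; all energies are electronic energies in the gas phase; by reaction energy is meant the difference between the separate, relaxed molecules of the two sides. From M06-2X/def2-TZVP to ωB97M-V/def2-TZVP this step's reaction energy goes from -69.3 kcal/mol to -72.0 kcal/mol; the shift is -2.7 kcal/mol. Over 76 counted steps of this class, the shift has its median at -3.7 kcal/mol; -4.7 kcal/mol to -2.7 kcal/mol holds eight of ten; this step is among those counted and lies at the upper end of that span. Given a further step of the class, take 3.7 kcal/mol off the value at M06-2X/def2-TZVP, and the result estimates that step's reaction energy at ωB97M-V/def2-TZVP; 1.0 kcal/mol is the margin, that span's farthest reach from its median; that margin is on the change of level alone. Applied to this step, the rule turns -69.3 kcal/mol into -73.0 kcal/mol (less 3.7 kcal/mol); at ωB97M-V/def2-TZVP the calculation gives -72.0 kcal/mol; the two values lie 1.0 kcal/mol apart, inside the margin.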